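In the step `CC(C)(C)[C:8]#[N+:1][N-:5]C.Cl[C:9]#[CH:7]>>CC(C)(C)[c:8]1[n:1][n:5](C)[cH:7][c:9]1Cl`, which bonds change between which atoms, and what barrier does the step carry in each of two calculations on the same geometries? In `C[N-:5][N+:1]#[C:8]C(C)(C)C` a tert-butyl group sits on C8 and a methyl group sits on N5, and N1 stands between these two atoms in a chain of three. C8 is tied to N1 by a triple bond as drawn; N1 carries the formal positive charge and N5 the formal negative charge. In `[CH:7]#[C:9]Cl` the two carbons of the triple bond are C9 and C7: C9 carries a chlorine atom, and C7 carries a hydrogen atom. As drawn, from left to right, this step is a 1,3-dipolar cycloaddition of a nitrile imine to an alkyne.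

The chain of C8, N1 and N5 is the part of the first molecule that reacts, and its two ends are C8 and N5. The pair C9 and C7 is the part of the second molecule that reacts. Two new bonds join them: C8-C9 forms between the carbon that carries the tert-butyl group and the carbon that carries chlorine, and N5-C7 forms between the nitrogen that carries the methyl group and the carbon that carries hydrogen. Each new bond links an end of the chain to an end of the alkyne, so the two molecules close one ring. No bond breaks in the reaction as drawn, and no atom leaves. C8-N1 and C9-C7, each a triple bond as drawn on the left, both stand in that ring on the right. The product `C[n:5]1[cH:7][c:9](Cl)[c:8](C(C)(C)C)[n:1]1` has a five-membered ring of N1, N5, C7, C9 and C8 and no formal charges, and N1 is the one ring atom that carries no substituent and no hydrogen.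

Geometries from B3LYP-D3(BJ)/def2-SVP; on them electronic energies in the gas phase, barriers from the separated molecules. -1.5 kcal/mol: by so much this step's barrier moves from M06-2X/def2-TZVP, 8.1 kcal/mol, to ωB97M-V/def2-TZVP, 6.6 kcal/mol. Over 103 steps of the class, computed alike, that change has a median of -1.5 kcal/mol; its middle eight tenths run from -2.1 kcal/mol to -1.1 kcal/mol: this step lies inside that span. In eight of ten or more of these steps the class's median, added to the barrier at M06-2X/def2-TZVP, gave the barrier at ωB97M-V/def2-TZVP to within 0.6 kcal/mol: on a next step of the class computed alike allow for that much. For this step the sum is 6.6 kcal/mol and the barrier at ωB97M-V/def2-TZVP 6.6 kcal/mol: 0.0 kcal/mol apart, within the allowance.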